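On seeing the two structures, the forecaster thought of a four-membered ring closure between two double bonds. The drawn reaction is `C/[CH:4]=[CH:8]\N.N[CH:2]=[O:3]>>C[CH:4]1[CH:2](N)[O:3][CH:8]1N`. In it partner A is `C/[CH:4]=[CH:8]\N`, which bears C4 and C8, and partner B is `N[CH:2]=[O:3]`, which bears C2 and O3. Two new bonds, C4-C2 and C8-O3, close an oxetane ring, and the reacting atoms make up a ring of four atoms at the transition state.

The forecaster reasoned that a symmetric closure of two double bonds would be electronically disfavoured. It reasoned that the step should therefore run as a polar process with unequal bond making. In the forecaster's view the amino nitrogen of the alkene partner would push electron density onto the carbon remote from it. That carbon was expected to attack the carbonyl carbon as the nucleophilic end. The forecaster pictured positive character building at the nitrogen-bearing carbon and negative character on the oxygen. The oxygen would then swing over to close the ring. The carbon-carbon contact was therefore expected to be the shorter of the two at the saddle point, and the carbon-oxygen contact was expected to trail.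

On the height of the barrier the forecaster argued from two features. It reasoned that the amino group on the carbonyl would weaken the carbonyl carbon as an electrophile, so that the attack should be costly. It reasoned also that a four-membered ring bought with two double bonds should leave the step without any energetic gain. The forecaster concluded that the barrier should be high. The forecaster inferred that such a step should have a late transition state, with both new contacts expected to be fairly short.

The geometry comes before the energies. The calculation locates a saddle point with a single imaginary frequency of 694i cm-1, and the distances found there are 1.76 Å for C4-C2 and 2.26 Å for C8-O3 at the transition state. The ring, once closed, has C4-C2 at 1.55 Å at the product end of the path and C8-O3 at 1.45 Å.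

How far has each bond come at the saddle point? For what comes next, by bond order is meant the Wiberg bond order in the IAO basis, by charge the IAO charge, at B3LYP-D3(BJ)/def2-SVP. The calculation gives a C4-C2 bond order of 0.65 at the transition state and a C8-O3 bond order of 0.19. According to the calculation, C4-C2 has covered 68% of the way to its product bond order, whereas C8-O3 has covered 22% of the way to its product bond order. For the pair as a whole, the two forming bonds have made 45% of their change in bond order on average. The two former double bonds show a C8-C4 bond order of 1.14 and a C2-O3 bond order of 1.25. As for the course of the path, along the path the bonds change in one stage, and along the path C8-O3 lags behind C4-C2.

The charges tell how polar the saddle point is. According to the calculation, partner A has given up 0.45 e of charge at the transition state. The calculation finds O3 with a charge of -0.47 e at the reactant end of the path and O3 with a charge of -0.69 e at the transition state. The carbon that this oxygen approaches appears as C8 with a charge of -0.03 e at the reactant end of the path and as C8 with a charge of 0.16 e at the transition state.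

Now the question of height can be asked. As a convention, energies are given in electronic energy at ωB97M-V/def2-TZVP//B3LYP-D3(BJ)/def2-SVP in the gas phase, unless something else is named, and a barrier is counted from the separated molecules. The calculation gives a barrier of 40.6 kcal/mol in electronic energy above the separated molecules at ωB97M-V/def2-TZVP//B3LYP-D3(BJ)/def2-SVP in the gas phase. The choice of functional can be checked as well: on this one geometry the barrier in electronic energy above the separated molecules in the gas phase comes to 40.7 kcal/mol at B3LYP-D3(BJ)/def2-SVP, 41.8 kcal/mol at M06-2X/def2-TZVP and 40.6 kcal/mol at ωB97M-V/def2-TZVP. The barrier can also be split into the cost of bending each molecule into its shape at the saddle point and the energy of bringing the bent molecules into contact. On the first part, the electronic distortion energy of partner A at B3LYP-D3(BJ)/def2-SVP in the gas phase, 15.4 kcal/mol, is smaller than that of partner B, 32.7 kcal/mol. The second part comes out as an electronic interaction energy of -7.3 kcal/mol between the two distorted partners at the transition state at B3LYP-D3(BJ)/def2-SVP in the gas phase.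

The guesses can now be taken one by one. On the barrier, the blind forecast of 37.0 kcal/mol for the barrier in electronic energy above the separated molecules at ωB97M-V/def2-TZVP//B3LYP-D3(BJ)/def2-SVP in the gas phase came out 3.6 kcal/mol too low. On the place of the saddle point along the path, the blind forecast that the transition state would be late does not hold: the transition state is central. On the carbon-carbon contact, the blind forecast of 1.92 Å for C4-C2 at the transition state came out 0.16 Å too long. On the carbon-oxygen contact, the forecast of 2.20 Å for C8-O3 came out 0.06 Å too short, which counts as a hit.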